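Student: If I have only the drawn structures of this rearrangement, how high a barrier and what kind of transition state are there to be found?

Tutor: Let me begin where the forecaster began. On seeing the structures, the forecaster thought of a sigmatropic rearrangement running through a cyclic array of six atoms. The starting molecule is `CO[C:4]([O:2][CH2:7][C:6](C#N)=[CH2:8])=[CH2:5]` and the product is `CO[C:4](=[O:2])[CH2:5][CH2:8][C:6](C#N)=[CH2:7]`. Reading the two side by side, C5-C8 forms and O2-C7 breaks. Around them the double bonds shift. C4-O2 rises to a double bond and C5-C4 drops to a single bond. On the allyl side, C7-C6 rises to a double bond and C6-C8 drops to a single bond. The methoxy group stands on C4 and the cyano group on C6.

The forecaster reasoned that the methoxy group would be the decisive substituent. It argued that donation into C4 should steady the positive character that develops there as O2 pulls away from C7. The forecaster also thought that the ester carbonyl of the product would drive the reaction. The rearrangement was therefore expected to be easier than that of a bare allyl vinyl ether. The forecaster judged that the cyano group on the middle carbon of the allyl unit could help only slightly. In the forecaster's view the saddle point would be dissociative in character, and it pictured the breaking carbon-oxygen bond as well stretched with the forming carbon-carbon bond still long. Bond breaking and bond making were expected to be roughly balanced, and the forecaster concluded that the transition state would be central on the path.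

Now to the calculation, beginning with geometry. At the saddle point the reacting atoms form a ring of six atoms in a chair shape, and the path has a single stage. For the new carbon-carbon bond the optimised structure has C5-C8 measuring 2.24 Å at the transition state, against C5-C8 measuring 1.54 Å at the product end of the path. The blind forecast of 2.30 Å for C5-C8 at the transition state is 0.06 Å longer than the calculated value and counts as a hit. The carbon-oxygen bond starts with O2-C7 measuring 1.43 Å at the reactant end of the path, and the saddle point shows O2-C7 measuring 1.69 Å at the transition state. On this distance, the forecast of 2.02 Å for O2-C7 is 0.33 Å longer than the calculated value.

Lengths alone do not tell how far each bond has changed, and bond orders speak to that. A word on terms: by bond order is meant the Wiberg bond order in the IAO basis, by charge the IAO charge, at B3LYP-D3(BJ)/def2-SVP. The saddle point carries a C5-C8 bond order of 0.36 at the transition state and an O2-C7 bond order of 0.61. Expressed as progress, C5-C8 has covered 36% of the way to its product bond order, and O2-C7 has covered 35% of the way to its product bond order. Comparing the two, C5-C8 and O2-C7 are about equally far along at the transition state. The four bonds that only change their order can be looked at in pairs. On the acetal side stand a C4-O2 bond order of 1.25 at the transition state and a C5-C4 bond order of 1.45. On the allyl side stand a C7-C6 bond order of 1.21 and a C6-C8 bond order of 1.47. Over the pair of bonds that are made and broken, the two forming and breaking bonds have made 35% of their change in bond order on average. That brings us to the place of the saddle point on the path: the blind forecast that the transition state would be central does not hold: the transition state is early.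

The energies remain, and they need a convention: the level is M06-2X/def2-TZVP//B3LYP-D3(BJ)/def2-SVP in the gas phase and the energies are given in free energy (low modes after Grimme, 1 M), unless something else is named; a barrier is counted from the reactant at its lowest located minimum. Across the whole step the calculation finds a reaction energy of -36.3 kcal/mol in free energy (low modes after Grimme, 1 M) between the separate, relaxed molecules of the two sides at M06-2X/def2-TZVP//B3LYP-D3(BJ)/def2-SVP in the gas phase. The climb to the chair saddle point is a barrier in free energy (low modes after Grimme, 1 M) above the reactant at its lowest located minimum at M06-2X/def2-TZVP//B3LYP-D3(BJ)/def2-SVP in the gas phase that comes to 20.6 kcal/mol. As for the height, the blind forecast of 25.0 kcal/mol for the barrier in free energy (low modes after Grimme, 1 M) above the reactant at its lowest located minimum at M06-2X/def2-TZVP//B3LYP-D3(BJ)/def2-SVP in the gas phase lies 4.4 kcal/mol over the calculated value.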